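Which bonds have to be made, and which have to change their order, in `[CH:6]#[N+:2][S-:3].COC(=O)[C:5]#[C:9]c1ccccc1>>COC(=O)[c:5]1[s:3][n:2][cH:6][c:9]1-c1ccccc1`?

As drawn, from left to right, this step is a 1,3-dipolar cycloaddition of a nitrile sulfide to an alkyne.

Two bonds have to be made, C6-C9 and S3-C5, and no bond breaks. A further two bonds stay in place and change their order: C6-N2 and C9-C5. Let us take the molecules one at a time and give each of these labels its atom.

One molecule, `[CH:6]#[N+:2][S-:3]`, is a chain of three atoms: carbon, nitrogen and sulfur. C6 stands at one end of the chain and bears one hydrogen. N2 stands in the middle, carries the formal positive charge and is joined to C6 by a triple bond. S3 stands at the other end, carries the formal negative charge and is joined to N2 by a single bond.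

The other molecule, `COC(=O)[C:5]#[C:9]c1ccccc1`, has one triple bond between two carbons, C9-C5. C5 bears the methyl ester group, attached through its carbonyl carbon. C9 bears the phenyl group. Neither of these two carbons bears a hydrogen.

Now pair the ends of the chain with the two alkyne carbons, as the reaction is drawn. C6 is joined to C9, the carbon with the phenyl group. S3 is joined to C5, the carbon with the ester group.

The product, `COC(=O)[c:5]1[s:3][n:2][cH:6][c:9]1-c1ccccc1`, holds a new five-membered ring of S3, N2, C6, C9 and C5, in which C6-N2 and C9-C5 are ring bonds and the formal charges are gone.

Both barriers count from the separated molecules, at B3LYP-D3(BJ)/def2-SVP in the gas phase, with geometries and harmonic frequencies of that level; in this class two molecules meet at the saddle point. Zero-point energy is what a molecule's vibrations keep at absolute zero; a barrier takes in its change from starting point to saddle point. The barrier goes from 6.9 kcal/mol in electronic energy to 7.6 kcal/mol with zero-point energy: by +0.7 kcal/mol. Four in five of 337 counted reactions of the class show a correction from +0.3 kcal/mol to +0.8 kcal/mol, median +0.5 kcal/mol. For a further reaction of the class: its electronic barrier plus 0.5 kcal/mol, margin 0.3 kcal/mol: enough in at least four of five counted reactions. This reaction's own sum, 7.4 kcal/mol, misses the computed 7.6 kcal/mol by 0.2 kcal/mol: inside the margin.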